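Put yourself in the forecaster's seat: you see the structures, the bonds that change and what is being asked, and you see no number from the calculation. Here is the reaction as drawn: `[N:6]([C@H](C(O)=O)[C@@H](C(c1ccc(cc1)Cl)=O)C)(CCC[CH2:2][Br:4])[C@@H](C)c1ccccc1>>[C@H](c1ccccc1)([N+:6]1([C@H](C(=O)O)[C@@H](C(c2ccc(Cl)cc2)=O)C)[CH2:2]CCC1)C.[Br-:4]`. Read the left side with me. N6 is a neutral amine carrying three carbon groups, and one of them is a four-carbon chain whose end carbon, C2, bears Br4. The other two carbons on N6 are branched: one bears the carboxylic acid and the other a phenyl ring. On the right, bromide stands alone and the nitrogen carries a positive charge inside a five-membered ring. N6-C2 forms and C2-Br4 breaks. In kind, the step is a displacement of bromide by an amine of the same chain, which closes a ring.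

What can you reason from that alone? The forecaster reasoned that a neutral molecule becoming a separated cation and anion would carry strong charge separation at the saddle point. It reasoned that the gas phase would offer nothing to stabilise that charge. It expected the carbon-bromine bond to be strongly stretched there. The forecaster thought the two branched groups on N6 and the nearby acid would weaken it as a nucleophile. That should push the barrier upward and keep the forming N6-C2 bond long. It expected the closing ring to bend the line through N6, C2 and Br4 away from straight. Some relief should come from the dipoles of the acid and the aryl ketone. The forecaster concluded with a guess at the barrier and a guess at each of the two bond lengths at the saddle point.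

Now the calculation. The neural network potential OrbMol v2 produced both geometries and energies. Values are gas-phase free energy (low modes after Grimme, 298 K, 1 atm), counted from the minimum at the start of the path.

How high is the climb? The step carries a barrier of 30.2 kcal/mol. The blind guess of 28.0 kcal/mol for the barrier lay 2.2 kcal/mol too low. And the energy of the whole step? You get a 6.7 kcal/mol reaction energy from start to end of the path, the products staying together as an ion pair. A single starting conformer stands behind the barrier.

Turn to the geometry. Take the reactant: the computation finds C2-Br4 at 1.95 Å at the path's start. Take the product: there you find N6-C2 of length 1.53 Å in the path's last minimum. What about the picture in between? One definition helps you here: the Wiberg bond orders were computed with GFN2-xTB. The saddle point carries a bond order of 0.36 for N6-C2 at the transition state and a bond order of 0.50 for C2-Br4.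

Now the distances in that same structure. The optimised transition state shows an N6-C2 length of 2.02 Å at the saddle. The guess of 2.08 Å for N6-C2 lay 0.06 Å too long. On the side of the leaving bromide, you read C2-Br4 measuring 2.56 Å at the saddle point. The forecast of 2.62 Å for C2-Br4 was 0.06 Å too long. The potential was fitted to ωB97M-V/def2-TZVPD. The uphill reaction energy belongs to the gas phase. A polar solvent stabilises the ammonium and bromide ions, and there such a ring closure runs downhill.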